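This case opens at the reactant end of the path, with every bond still as drawn in `COC(OC)[C:4]#[N+:1][CH-:3][C:2](OC)=[O:8]`. The chain runs from the dimethoxymethyl group to C4, which is triply bonded to the positively charged N1. N1 is joined to C3, which carries one hydrogen and the formal negative charge, and C3 is joined to C2, the carbon of the ester group. C2 bears a methoxy group and the carbonyl oxygen O8. Written as a whole, the reaction is `COC(OC)[C:4]#[N+:1][CH-:3][C:2](OC)=[O:8]>>COC(OC)[c:4]1[o:8][c:2](OC)[cH:3][n:1]1`. As drawn, from left to right, this step is a ring closure of a C-acyl nitrile ylide to an oxazole.

The oxazole on the right has a five-membered ring. Its members are C4, O8, C2, C3 and N1. As drawn, one bond forms, C4-O8, and it closes the ring; no bond breaks. C2-O8 drops to a single bond, and C3-C2 rises to a double bond. C4-N1 is a triple bond on the left and a ring bond on the right. The dimethoxymethyl group stays on C4, the methoxy group stays on C2, and C3 keeps its hydrogen. The right-hand structure carries no formal charges. What the drawing leaves open is how energy and bonds behave along the path, and the discussion takes these matters in order.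

Unless something else is named, an energy here is an electronic energy at B3LYP-D3(BJ)/def2-SVP in the gas phase and a barrier is counted from the minimum at the reactant end of the path. By bond order is meant the Wiberg bond order in the IAO basis, by charge the IAO charge. C4 and O8 are the atoms to watch, and C4-O8 is the bond by which the path is told here. Once 4% of the stretch of the path in which the bonds change lies behind, the electronic energy at B3LYP-D3(BJ)/def2-SVP in the gas phase has come to 7.3 kcal/mol above the minimum at the reactant end of the path; C4-O8 measures 2.54 Å (bond order 0.10).

Where does the transition state lie? The transition state is reached at 40% of the stretch of the path in which the bonds change. How high is the barrier at that saddle point? The calculation assigns it a barrier of 9.6 kcal/mol in electronic energy above the minimum at the reactant end of the path at B3LYP-D3(BJ)/def2-SVP in the gas phase, and beside that stands a barrier of 8.4 kcal/mol in electronic energy above the minimum at the reactant end of the path at ωB97M-V/def2-TZVP//B3LYP-D3(BJ)/def2-SVP in the gas phase. How far has the bond change come at the transition state? Judged by how far the bond change has come at the transition state, 23% (under 40% early, over 60% late), the transition state is early; the per cent of the stretch says where it lies on the way, which is another measure. Along the path the bonds change in one stage. Where on the path does the new bond stand at the midpoint of its own change? C4-O8 reaches half of its change at 64% of the stretch of the path in which the bonds change.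

The atoms to read once more are C4 and O8, now joined in the new bond. Once 97% of the stretch of the path in which the bonds change lies behind, the electronic energy at B3LYP-D3(BJ)/def2-SVP in the gas phase has come to 9.9 kcal/mol below the minimum at the reactant end of the path; C4-O8 measures 1.44 Å (bond order 0.98). The path goes on beyond the point at 97% of that stretch: the energy there is still 10.7 kcal/mol above the minimum at the product end of the path. The calculation gives a reaction energy of -20.6 kcal/mol in electronic energy between the minima at the two ends of the path at B3LYP-D3(BJ)/def2-SVP in the gas phase.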